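Question: for the addition of the two molecules in `C/[N+:7]([CH2-:4])=[CH:1]/C#N.C/[CH:5]=[CH:8]/C=O>>C[N:7]1[CH2:4][C@@H:8](C=O)[C@H:5](C)[C@@H:1]1C#N`, how high is the barrier, how long are the two closing bonds at the transition state, and where on the path does that transition state lie?

The forecaster could see the drawn structures, the list of bonds that change, the method and the medium. It could see no energy, no length and no bond order. As for the names, partner A is `[CH2-:4]/[N+:7](C)=[CH:1]\C#N`, which bears C1, C4 and N7, and partner B is `C/[CH:5]=[CH:8]/C=O`, which bears C5 and C8. In partner A, N7 carries a methyl group and links the two carbon ends: C4 is a methylene carbon drawn with the negative charge, and C1 bears the cyano group. In partner B, C5 bears a methyl group and C8 bears the aldehyde group. The drawing demands that C1-C5 forms and that C4-C8 forms. The product is a five-membered ring with one nitrogen atom in it.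

From these structures the forecaster reasoned about the two ends of each molecule. It reasoned that the methylene end would be the readier nucleophile of the two. It thought that the cyano group would pull charge away from the other end and would make that carbon a poorer nucleophile. The forecaster judged that the carbon with the aldehyde group would be open to approach, whereas it thought that the carbon with the methyl group would be partly shielded. It therefore expected the bond from the methylene end to be the shorter one at the transition state, and it expected the bond from the cyano-bearing end to be the longer one. On the barrier, the forecaster argued that the cyano group would temper a reactive dipole. It thought that the methyl group on the alkene would add to the cost of approach, and that the stacked complex of the two molecules would be stabilised. A moderate barrier was expected from that complex. The forecaster reasoned that the gain of two new single bonds and a ring should make the reaction strongly exergonic, so that the transition state should come early with both bonds still long.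

Now the calculation, with the geometry to begin with. The optimised saddle point, endo and with the aldehyde carbonyl group s-cis to the reacting C5-C8 double bond, carries a single imaginary frequency of 280i cm-1, and the path has a single stage. The bond from the cyano-bearing carbon comes out as C1-C5 at 2.27 Å at the transition state. The forecast of 2.50 Å for C1-C5 came out 0.23 Å too long. At the methylene end the same structure has C4-C8 at 2.53 Å. For this second distance, the forecast of 2.15 Å for C4-C8 came out 0.38 Å too short. On the sequence of the two, along the path C4-C8 lags behind C1-C5.

The next question is how far the bonding has come. A word on definitions: bond orders are Wiberg bond orders in the IAO basis and charges are IAO charges, at B3LYP-D3(BJ)/def2-SVP. By this count C1-C5 has covered 33% of the way to its product bond order at the transition state, and C4-C8 has covered 19% of the way to its product bond order. Across the pair, on average the two forming bonds stand at 26% of their change in bond order. Regarding the place of the saddle point on the path, the blind forecast that the transition state would be early holds: the transition state is early.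

The energies remain. The convention is this: barriers are counted from the complex of the two partners; unless something else is named they are given in free energy (harmonic, 1 atm), in the gas phase, at ωB97M-V/def2-TZVP//B3LYP-D3(BJ)/def2-SVP. The ring closure comes with a reaction energy of -43.1 kcal/mol in free energy (harmonic, 1 atm) between the minima at the two ends of the path at ωB97M-V/def2-TZVP//B3LYP-D3(BJ)/def2-SVP in the gas phase. The climb to the saddle point amounts to a 6.7 kcal/mol barrier in free energy (harmonic, 1 atm) above the complex of the two partners at ωB97M-V/def2-TZVP//B3LYP-D3(BJ)/def2-SVP in the gas phase. The blind forecast of 17.0 kcal/mol for the barrier in free energy (harmonic, 1 atm) above the complex of the two partners at ωB97M-V/def2-TZVP//B3LYP-D3(BJ)/def2-SVP in the gas phase came out 10.3 kcal/mol too high.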